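At the reactant end of the path, before any bond has started to change, the molecule is a cyclopentadiene ring of five carbons whose one saturated position carries two groups. The step as drawn is `CO[C:2](=O)[C@:3]1(C)[CH:6]=[CH:7][C:9](C2CCC2)=[CH:4]1>>CO[C:2](=O)[C@@H:4]1[C:3](C)=[CH:6][CH:7]=[C:9]1C1CCC1`. As drawn, from left to right, this step is a [1,5]-sigmatropic shift of an acyl group around a cyclopentadiene ring. Read atom by atom, the reactant has its reacting centre at C3, a ring carbon bonded to four carbons: a methyl group, the carbonyl carbon C2 of the methyl ester group, and the ring neighbours C4 and C6. C3 carries no hydrogen and is a stereocentre. C2 is bonded to C3, to a doubly bonded oxygen and to the oxygen of the methoxy group. The double bonds of the ring, as drawn, join C6 to C7 and C9 to C4. C6 and C7 each carry one hydrogen. C4, the ring neighbour of C3 on the other side, also carries one hydrogen. C9, bonded to C4, carries a cyclobutyl group, a saturated ring of four carbons, and has no hydrogen.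

In the step, C2-C4 forms and C2-C3 breaks, so the ester group passes from C3 to the neighbouring ring carbon C4, and its carbonyl carbon C2 is the atom of attachment on both sides. The methyl group stays on C3, the cyclobutyl group stays on C9, and each ring hydrogen stays on its carbon, so reactant and product are isomers. The double bonds of the ring change places in the same step. C3-C6 rises to a double bond and C9-C7 rises to a double bond, while C4-C9 drops to a single bond and C7-C6 drops to a single bond.

The product is again a cyclopentadiene with a ring of five carbons. Its saturated position is now C4, which carries one hydrogen and the ester group and is the stereocentre of the product. On one side of C4 stands C3, with its methyl group and its double bond to C6. On the other side stands C9, with its cyclobutyl group and its double bond to C7.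

Counted from the minimum at the reactant end of the path, the energies are electronic, at B3LYP-D3(BJ)/def2-SVP in the gas phase; how far a bond has come is measured by the share made of its change in Wiberg bond order from end to end of the path. 27.7 kcal/mol is the barrier, -5.0 kcal/mol the reaction energy. The saddle point in numbers: C2-C4 1.82 Å (bond order 0.48) and C2-C3 1.83 Å (bond order 0.48). 49%: so far, on the mean, the two forming and breaking bonds have come at the saddle point; over 184 steps of the class, computed alike, the median is 49%, and the middle eight tenths run from 48% to 52%: this step lies at that median. Cut in two at their median reaction energy, -2.7 kcal/mol, these steps stand so: the half with the lower reaction energies has its saddle points at a median of 49%, the other half at 50%: within a point of each other: in this class the two halves do not part; this step is of the half with the lower reaction energies. Over 167 classes computed alike the classes' saddle points lie at a median of 26% in the most downhill third of the classes, by their median reaction energies (-107.9 kcal/mol to -35.0 kcal/mol), of 39% in the middle third and of 51% in the third at the uphill end (-7.8 kcal/mol to +38.4 kcal/mol); this step's class, at -2.7 kcal/mol, stands in the last third; for related steps textbooks know this direction, the more downhill the earlier the saddle point, as the Hammond postulate. Eight of ten or more of the steps of this step's class keep within 3 points of its median; allow for as much on a next step of the class.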